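How far can somebody get with this reaction from the structures alone, before any calculation is in hand?

Let us take it in order, from the drawing to the numbers. The forecaster could see the structures, and it was told which bonds change, the level of theory and the medium. It saw no number of the calculation: no energy, no length, no bond order. Here is the step as drawn: `O=C1CC[N+:8](=[CH2:4])[N-:2]1.CO[CH:3]=[CH2:9]>>CO[C@H:3]1[CH2:4][N:8]2CCC(=O)[N:2]2[CH2:9]1`.

As drawn, from left to right, this step is a 1,3-dipolar cycloaddition of an azomethine imine to an alkene.

Partner A is `[CH2:4]=[N+:8]1CCC(=O)[N-:2]1`, which bears N2, C4 and N8, and partner B is `[CH2:9]=[CH:3]OC`, which bears C3 and C9.

Start by reading the drawing. Partner A holds a five-membered ring with a carbonyl group in it. Within that ring N2 carries the formal negative charge and stands next to the carbonyl carbon, while N8 carries the formal positive charge. Outside the ring, C4 is a methylene carbon joined to N8 by a double bond. In partner B, C3 bears the methoxy group and is joined by a double bond to the terminal carbon C9. On the way to the product, C4-C3 forms and N2-C9 forms. In the same step C4-N8 drops to a single bond and C3-C9 drops to a single bond. The product as drawn holds two five-membered rings that share the bond between the two nitrogens.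

Now the forecaster's reasoning. The forecaster reasoned that the ring carbonyl would drain charge from N2 and leave the dipole electron-poor at C4. It expected C9 to carry most of the nucleophilic character of partner B. It expected C3 to be the site that would stabilise positive charge. The forecaster reasoned that the most natural pairing would join C4 to C9. The forecaster argued that joining C4 to C3 would keep the oxygen from stabilising charge at the carbon under attack. It concluded that the polar acceleration would be weak and that the barrier would be higher than for a well-matched pairing. The forecaster expected the two forming bonds to be close in length, with C4-C3 slightly the shorter. It pictured a transition state balanced between those two bonds and central on the path.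

What does the calculation say? The path has a single stage, and its transition state carries a single imaginary frequency of 418i cm-1.

How long are the forming bonds there? The optimised structure has C4-C3 at 2.11 Å at the transition state. The forecast of 2.22 Å for C4-C3 is 0.11 Å longer than the calculated value and counts as a hit. At the nitrogen end of the new ring the structure shows N2-C9 at 2.27 Å, and the forecast of 2.27 Å for N2-C9 is exactly the calculated value and counts as a hit. For comparison, the calculation places C4-C3 at 1.53 Å at the product end of the path and N2-C9 at 1.45 Å.

How far have the bonds come? The charges are IAO charges and the bond orders are of Wiberg's kind, in the IAO basis, at B3LYP-D3(BJ)/def2-SVP. The transition state carries a C4-C3 bond order of 0.41 at the transition state and an N2-C9 bond order of 0.31. The two bonds drawn double in the reactants show a C4-N8 bond order of 1.35 and a C3-C9 bond order of 1.51. C4-C3 has covered 42% of the way to its product bond order, and N2-C9 has covered 31% of the way to its product bond order. On average the two forming bonds stand at 36% of their change in bond order. The blind forecast that the transition state would be central does not hold: the saddle point is early.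

Next, the frontier orbitals of the two partners. Partner A has the HOMO of partner A at -6.2 eV at B3LYP-D3(BJ)/def2-SVP and the LUMO of partner A at -1.7 eV at B3LYP-D3(BJ)/def2-SVP. Partner B has the HOMO of partner B at -6.1 eV at B3LYP-D3(BJ)/def2-SVP and the LUMO of partner B at 0.7 eV at B3LYP-D3(BJ)/def2-SVP. The gap from the HOMO of partner B to the LUMO of partner A at B3LYP-D3(BJ)/def2-SVP, 4.4 eV, is smaller than the gap from the HOMO of partner A to the LUMO of partner B at B3LYP-D3(BJ)/def2-SVP, 6.9 eV.

What remains is the energy of the step. For the numbers that come now, here the level is ωB97M-V/def2-TZVP//B3LYP-D3(BJ)/def2-SVP in the gas phase, energies are told in electronic energy and a barrier is measured from the separated molecules, save where something else is named. Bending the partners into shape has its price: the electronic distortion energy of partner A at B3LYP-D3(BJ)/def2-SVP in the gas phase, 14.4 kcal/mol, and that of partner B, 15.2 kcal/mol, are about the same. Beside that price stands an electronic interaction energy of -18.7 kcal/mol between the two distorted partners at the transition state at B3LYP-D3(BJ)/def2-SVP in the gas phase. The step as a whole comes with a -41.8 kcal/mol reaction energy at ωB97M-V/def2-TZVP//B3LYP-D3(BJ)/def2-SVP in the gas phase, in electronic energy, between the separate, relaxed molecules of the two sides. The climb comes out first as an 11.0 kcal/mol barrier at B3LYP-D3(BJ)/def2-SVP in the gas phase, in electronic energy, above the separated molecules. The second value is a 15.4 kcal/mol barrier at ωB97M-V/def2-TZVP//B3LYP-D3(BJ)/def2-SVP in the gas phase, in electronic energy, above the separated molecules, and the blind forecast of 19.0 kcal/mol for the barrier in electronic energy above the separated molecules at ωB97M-V/def2-TZVP//B3LYP-D3(BJ)/def2-SVP in the gas phase lies 3.6 kcal/mol over the calculated value.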